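The question is which bonds change in the step `C[C:2]1=[C:6](c2cccc(C(F)(F)F)c2)[CH2:3]O[CH2:4]1>>C[c:2]1[c:6](-c2cccc(C(F)(F)F)c2)[cH:3]o[cH:4]1.[H][H]` and how high its barrier stands.

C3 and C4 are the two methylene carbons of the five-membered ring, and the ring oxygen stands between them. Next to C3 lies C6, which bears the phenyl ring with a trifluoromethyl group at its meta position. Next to C4 lies C2, which bears the methyl group. C2 and C6 are joined by the one double bond of the reactant, so each methylene carbon is bonded to one end of that double bond. No atom carries a formal charge on either side of the arrow.

Comparing the two sides answers the question of the bonds. On the right stand a furan ring and a hydrogen molecule. The hydrogen molecule takes H3 from C3 and H4 from C4, so H3-C3 and C4-H4 break and H3-H4 forms: two bonds break and one forms. C3 and C4 each keep one hydrogen. C3-C6 rises to a double bond, C2-C4 rises to a double bond, and C6-C2 drops to a single bond, so the one double bond of the ring becomes two, with a single bond between them. The two departing hydrogens start on carbons that are not bonded to each other: the short way from C3 to C4 runs over the oxygen. Both carbon-oxygen bonds stay in place, as do the bonds to the methyl group and to the phenyl ring. All these changes belong to the same step, and the height of its barrier is what remains.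

No structure was relaxed in a solvent: each number there rests on single points at the gas-phase geometries and is set against the gas phase; energies are electronic, at B3LYP-D3(BJ)/def2-SVP, the barrier counted from the minimum at the reactant end of the path; 0.5 kcal/mol or less counts as about the same. For this loss of the hydrogen molecule from the ring, the calculation gives a barrier of 51.1 kcal/mol in the gas phase. Acetonitrile raises the barrier by 0.3 kcal/mol in the conductor-like model and raises it by 0.3 kcal/mol in SMD: both count as about the same as in the gas phase. Toluene raises the barrier by 0.2 kcal/mol in the conductor-like model and raises it by 0.4 kcal/mol in SMD: both count as about the same as in the gas phase. Between the two solvents in the conductor-like model the barrier differs by 0.1 kcal/mol, which counts as about the same. By charge is meant the IAO charge. The named atoms are the ring carbons C2, C3, C4 and C6 and the hydrogens H4 and H3 as drawn: at them H3-C3 and C4-H4 break, H3-H4 forms, C3-C6 and C2-C4 rise to double bonds, and C6-C2 drops to a single bond. The named atoms bear 0.26 e less charge, whatever its sign, at the transition state than at the reactant end of the path. Take 100 steps computed alike whose named atoms bear over 0.10 e less charge, signs aside, at the transition state: acetonitrile in the conductor-like model lowers the barrier in 31 of them, leaves it about the same in 35 and raises it in 34; this step is among the 35 with about the same barrier; in SMD acetonitrile leaves this step's barrier about the same.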